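On seeing `C[N:6]=[N+:9]=[N-:2].COC(OC)[CH:1]=[C:3](C)C>>COC(OC)[C@H:1]1[N:6](C)[N:9]=[N:2][C:3]1(C)C`, the forecaster thought of the two methyl groups on C3 before anything else, and it expected them to push the arriving N2 outward. As drawn, from left to right, this step is a 1,3-dipolar cycloaddition of an azide to an alkene. Partner A is `C[N:6]=[N+:9]=[N-:2]`, which bears N2, N6 and N9, and partner B is `COC([CH:1]=[C:3](C)C)OC`, which bears C1 and C3. In partner A the methyl group stands on N6, N9 is the middle nitrogen of the chain, and N2 is its free end. In partner B the double bond joins C3, which bears the two methyl groups, to C1, which bears one hydrogen and a carbon with two methoxy groups. Two bonds form, N6-C1 and N2-C3. C1-C3 drops to a single bond, and N6-N9 drops to a single bond as well. The product, `COC(OC)[C@H]1N(C)N=NC1(C)C`, is a five-membered ring of three nitrogens and two carbons.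

The forecaster reasoned that C1 would be the less encumbered of the two carbons. It concluded that the bond to C1 would form ahead of the bond to C3. N6-C1 should then be the shorter of the forming bonds, and N2-C3 should lag behind it. The forecaster pictured both forming bonds as somewhat stretched. It judged that the transition state would be central. The barrier was thought to suffer from the two methyl groups at C3, against which the partners would have to be aligned. The forecaster argued that the cost of fixing the two partners in place would add further to the climb. It inferred a free-energy barrier from these costs, counted from the complex of the two partners.

Now the path itself. The path has a single stage. The saddle point has a single imaginary frequency of 390i cm-1. Of the stretching of the two forming bonds in the imaginary mode, N6-C1 makes up 41%. Of the stretching of the two forming bonds in the imaginary mode, N2-C3 makes up 59%.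

The lengths of the new bonds come next. The optimised structure has N6-C1 measuring 2.15 Å at the transition state. The forecast of 2.15 Å for N6-C1 proved exactly right, which counts as a hit. The same structure has N2-C3 measuring 2.18 Å. Concerning this second length, the forecast of 2.40 Å for N2-C3 proved 0.22 Å too long. N6-C1 at the transition state, 2.15 Å, and N2-C3, 2.18 Å, are about the same. For comparison, the product has N6-C1 measuring 1.46 Å at the product end of the path and N2-C3 measuring 1.50 Å.

Lengths alone leave open how much bonding has changed, and the electron distribution can be consulted for that. Here, by bond order is meant the Wiberg bond order in the IAO basis, by charge the IAO charge, at B3LYP-D3(BJ)/def2-SVP. The calculation finds a bond order of 0.31 for N6-C1 at the transition state and a bond order of 0.32 for N2-C3. The bonds of the old framework carry a bond order of 1.43 for N6-N9, a bond order of 1.50 for C1-C3 and a bond order of 2.09 for N9-N2. N6-C1 has made 32% of its change in bond order, and N2-C3 has made 34% of its change in bond order. The pair shows a synchronicity of 0.98 at the transition state. On average the two forming bonds stand at 33% of their change in bond order at the transition state. On the look of the saddle point, the blind forecast that the transition state would be central does not hold: this is an early transition state.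

Charges come next. The start of the path has a charge of -0.28 e on N6 at the reactant end of the path and a charge of -0.21 e on C1. The saddle point has a charge of -0.19 e on N6 at the transition state and a charge of -0.14 e on C1.

The frontier orbitals of the partners are the next thing to read. The gap from the HOMO of partner A to the LUMO of partner B at B3LYP-D3(BJ)/def2-SVP, 7.2 eV, is larger than the gap from the HOMO of partner B to the LUMO of partner A at B3LYP-D3(BJ)/def2-SVP, 5.9 eV.

Energies remain, and their convention comes first: the level is ωB97M-V/def2-TZVP//B3LYP-D3(BJ)/def2-SVP in the gas phase, the energies are given in free energy (harmonic, 1 atm) and a barrier is counted from the complex of the two partners, unless something else is named. Two further quantities describe the climb, namely what each partner pays to distort and how the distorted partners then interact. The electronic distortion energy of partner A at B3LYP-D3(BJ)/def2-SVP in the gas phase, 21.7 kcal/mol, is larger than that of partner B, 8.5 kcal/mol. The 21.7 kcal/mol of electronic energy to distort partner A, the 8.5 kcal/mol of electronic energy to distort partner B and the electronic interaction energy of -17.7 kcal/mol between them add up to the barrier of 12.5 kcal/mol in electronic energy above the separated molecules at B3LYP-D3(BJ)/def2-SVP in the gas phase. Over the whole step, from one minimum to the other, the calculation gives a reaction energy of -20.8 kcal/mol at ωB97M-V/def2-TZVP//B3LYP-D3(BJ)/def2-SVP in the gas phase, in free energy (harmonic, 1 atm), between the minima at the two ends of the path. The climb to the saddle point comes out as a barrier of 28.0 kcal/mol at ωB97M-V/def2-TZVP//B3LYP-D3(BJ)/def2-SVP in the gas phase, in free energy (harmonic, 1 atm), above the complex of the two partners. The blind forecast of 30.0 kcal/mol for the barrier in free energy (harmonic, 1 atm) above the complex of the two partners at ωB97M-V/def2-TZVP//B3LYP-D3(BJ)/def2-SVP in the gas phase proved 2.0 kcal/mol too high, which counts as a hit.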